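How far apart are the two figures quoted for this step, and which way does the gap run?

Start with the ring of atoms in which the bonds change, and with the reaction that closes it: `[N-:6]=[N+:9]=[O:2].C=CC[CH:1]=[CH2:8]>>C=CC[C@@H:1]1[O:2][N:9]=[N:6][CH2:8]1`. The step drawn here, read from left to right, is a 1,3-dipolar cycloaddition of nitrous oxide to an alkene. On the left stand two separate molecules. One is nitrous oxide, `[N-:6]=[N+:9]=[O:2]`, a chain of three atoms with the formal negative charge on the end atom N6 and the formal positive charge on the middle atom N9, while O2 is the other end. The second is penta-1,4-diene, `C=CC[CH:1]=[CH2:8]`, in which C1 carries an allyl chain and C8 is a methylene end. On the right stands one molecule, `C=CC[C@H:1]1[CH2:8][N:6]=[N:9][O:2]1`, with a five-membered ring running C1, O2, N9, N6, C8. O2-C1 is a new bond, and N6-C8 is a new bond. O2-N9 drops to a single bond, and C1-C8 drops to a single bond. The product carries no formal charges. C1 is a stereocentre in the product, drawn with one configuration.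

Both reaction energies are taken between the separate, relaxed molecules of the two sides, the reactant side's energy being taken off the product side's; the class is one in which two molecules become one; a single level serves throughout, B3LYP-D3(BJ)/def2-SVP in the gas phase, for geometries and harmonic frequencies too; free energies are for ideal gases at 298.15 K, each species at 1 atm. For this step the calculation gives a reaction energy of -10.4 kcal/mol in electronic energy and of 3.9 kcal/mol in free energy: its correction is +14.3 kcal/mol. +12.2 kcal/mol is the entropy term by itself: two freely moving molecules have become one, which trades translation and rotation for vibration; the remaining +2.1 kcal/mol of the correction comes from zero-point energy and thermal enthalpy. Leaving the class aside and counting all 22,021 computed steps in which two molecules become one, none larger than 28 non-hydrogen atoms, the corrections have their median at +18.1 kcal/mol; +16.1 kcal/mol to +19.7 kcal/mol holds four in five; without a class to go by, the estimate is the electronic reaction energy plus 18.1 kcal/mol, give or take 2.0 kcal/mol. That margin comes from the classes counted, most of them cycloadditions, and does not hold for every class: many steps that join two molecules add only about 15 kcal/mol. Narrowed to this class (152 counted steps) the median correction is +14.3 kcal/mol and four in five fall between +13.6 kcal/mol and +15.3 kcal/mol; this step lies inside that range. For a further step of the class: add 14.3 kcal/mol to its electronic reaction energy to obtain the one in free energy; margin 1.0 kcal/mol (how far that range reaches from its median); both margins are on the correction between the two kinds of energy, neither on the level's own error. On this step the coarser rule gives 7.7 kcal/mol against 3.9 kcal/mol computed: 3.8 kcal/mol apart, outside the coarser rule's margin of 2.0 kcal/mol. With the class's median, -10.4 kcal/mol plus 14.3 kcal/mol, the estimate for this step, 3.9 kcal/mol, meets the computed value to the tenth; the nearer estimate is the class's.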